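The groups on the reacting atoms are what I read off this drawing first: `Cl[C:6]#[N+:7][N-:4]c1ccccc1.CO[CH:3]=[CH2:1]>>CO[C@H:3]1[C:6](Cl)=[N:7][N:4](c2ccccc2)[CH2:1]1`.

As drawn, from left to right, this step is a 1,3-dipolar cycloaddition of a nitrile imine to an alkene.

The nitrile imine `Cl[C:6]#[N+:7][N-:4]c1ccccc1` is a chain of three reacting atoms: C6 carries a chlorine, N7 next to it carries the formal plus charge, and N4 at the other end carries the formal minus charge and a phenyl group. C6 and N7 are joined by a triple bond as drawn. The alkene `CO[CH:3]=[CH2:1]` has a methoxy group and one hydrogen on C3, and C1 is a methylene end with two hydrogens. The product `CO[C@H:3]1[C:6](Cl)=[N:7][N:4](c2ccccc2)[CH2:1]1` is one neutral molecule with a five-membered ring made of C3, C6, N7, N4 and C1. Two bonds are new on the product side: C6-C3 forms between the chlorine-bearing carbon and the methoxy-bearing carbon, and N4-C1 forms between the phenyl-bearing nitrogen and the methylene end. No bond breaks as drawn. C3-C1 drops to a single bond. C6-N7, triple on the left, is drawn double on the right. The formal charges on N7 and N4 are gone from the product. C3 now has four different groups on it, the methoxy group, a hydrogen, C6 and C1, and the drawing gives it one defined configuration.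

A reaction energy is the difference between the separate, relaxed molecules of the two sides; the geometries come from B3LYP-D3(BJ)/def2-SVP and stay the same at both levels; the comparison is of electronic energies in the gas phase. The reaction energy of this step is -67.6 kcal/mol at M06-2X/def2-TZVP, -71.2 kcal/mol at ωB97M-V/def2-TZVP; the shift is -3.6 kcal/mol. Among the 323 steps counted for this class, the shift has a median of -3.4 kcal/mol, eight of ten from -4.1 kcal/mol to -2.9 kcal/mol; among those counted, this step lies inside that span. On a further step of the class, the reaction energy at ωB97M-V/def2-TZVP is estimated as the one at M06-2X/def2-TZVP less 3.4 kcal/mol, with a margin of 0.7 kcal/mol, as far as that span reaches from the median; the margin tells how well the one level can stand in for the other in this class, not how accurate either is. For this step the rule yields -67.6 kcal/mol less 3.4 kcal/mol, that is -71.0 kcal/mol; the calculation at ωB97M-V/def2-TZVP has -71.2 kcal/mol, a gap of 0.2 kcal/mol, inside the margin.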